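`CC/[CH:9]=[N+:5](/C)[CH2-:3].C/[CH:4]=[CH:8]/C`

Notes on one saddle point. The ring of atoms in which the bonds change has five members, C3, N5, C9, C4 and C8, in `CC/[CH:9]=[N+:5](/C)[CH2-:3].C/[CH:4]=[CH:8]/C>>CC[C@H:9]1[N:5](C)[CH2:3][C@@H:8](C)[C@@H:4]1C`. As drawn, from left to right, this step is a 1,3-dipolar cycloaddition of an azomethine ylide to an alkene. Reading the drawing: C3 carries the formal negative charge, N5 the formal positive one, and N5 is double-bonded to C9, which holds an ethyl group. C4 and C8 are the two alkene carbons, each with a methyl group. Two bonds form, C9-C4 and C3-C8. C9-N5 drops to a single bond, and so does C4-C8. The drawn product has a five-membered ring with N5 in it.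

What is the barrier of this step? Which kind of energy is it quoted in, and where does the count start? How far apart do the quotes for one saddle point lie?

Ground rule: the setting, unless another is named: electronic energy, ωB97M-V/def2-TZVP//B3LYP-D3(BJ)/def2-SVP, the gas phase, with a barrier measured from the separated molecules. Bare electronic energy comes first: the step faces a barrier that comes to 5.0 kcal/mol in electronic energy above the separated molecules at ωB97M-V/def2-TZVP//B3LYP-D3(BJ)/def2-SVP in the gas phase. Now a walk through the kinds of energy. Zero-point energy is the next stop, where the step carries a barrier that comes to 7.4 kcal/mol in electronic energy with zero-point energy above the separated molecules at ωB97M-V/def2-TZVP//B3LYP-D3(BJ)/def2-SVP in the gas phase. Enthalpy is the next kind, with a barrier that comes to 6.4 kcal/mol in enthalpy above the separated molecules at ωB97M-V/def2-TZVP//B3LYP-D3(BJ)/def2-SVP in the gas phase. Harmonic free energy brings a barrier that comes to 20.3 kcal/mol in free energy (harmonic, 1 atm) above the separated molecules at ωB97M-V/def2-TZVP//B3LYP-D3(BJ)/def2-SVP in the gas phase.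

The treatment after Grimme places each vibration's entropy between that of a harmonic oscillator and that of a free rotor, the softer the vibration the closer to the rotor, while zero-point energy and enthalpy stay harmonic. That treatment leaves the step with a barrier that comes to 20.4 kcal/mol in free energy (low modes after Grimme, 1 atm) above the separated molecules at ωB97M-V/def2-TZVP//B3LYP-D3(BJ)/def2-SVP in the gas phase. The standard state is the final switch, and the same treatment then has a barrier that comes to 18.5 kcal/mol in free energy (low modes after Grimme, 1 M) above the separated molecules at ωB97M-V/def2-TZVP//B3LYP-D3(BJ)/def2-SVP in the gas phase. The harmonic counterpart is a barrier that comes to 18.4 kcal/mol in free energy (harmonic, 1 M) above the separated molecules at ωB97M-V/def2-TZVP//B3LYP-D3(BJ)/def2-SVP in the gas phase.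

The zero is the other choice. Counted from the complex of the two partners the barrier in electronic energy at B3LYP-D3(BJ)/def2-SVP in the gas phase is 4.7 kcal/mol higher than counted from the separated molecules. The depth of the complex is no sharp number here: in a double-zeta basis close partners borrow each other's basis functions, and that lowers both the complex and the transition state by a few kcal/mol against the separated molecules. The same saddle point then stands at a barrier that comes to 8.1 kcal/mol in electronic energy above the complex of the two partners at ωB97M-V/def2-TZVP//B3LYP-D3(BJ)/def2-SVP in the gas phase. The low-mode treatment from that zero has a barrier that comes to 11.3 kcal/mol in free energy (low modes after Grimme, 1 atm) above the complex of the two partners at ωB97M-V/def2-TZVP//B3LYP-D3(BJ)/def2-SVP in the gas phase.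

Where does the step lead? The path has a reaction energy that comes to -65.8 kcal/mol in electronic energy between the minima at the two ends of the path at ωB97M-V/def2-TZVP//B3LYP-D3(BJ)/def2-SVP in the gas phase. The path also has a reaction energy that comes to -59.5 kcal/mol in electronic energy between the minima at the two ends of the path at B3LYP-D3(BJ)/def2-SVP in the gas phase.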